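A: The ring in `C[C@H:3]1[CH:2]=[C:1](c2cc(F)cc(F)c2)[CH2:9][C:6]1=[O:5]>>C/[CH:3]=[CH:2]/[C:1](c1cc(F)cc(F)c1)=[CH2:9].[C-:6]#[O+:5]` has five members. C6 is the carbonyl carbon, double-bonded to O5, with C3 on one side and the methylene carbon C9 on the other. C3 carries the methyl group and one hydrogen. C1 carries the difluorophenyl group and is double-bonded to C2, which carries one hydrogen.

B: So C6 is bonded to C3, C9 and O5. What becomes of it?

A: On the right of the arrow, C6 and O5 stand alone as carbon monoxide, drawn with a negative charge on C6 and a positive charge on O5. C3-C6 breaks and C9-C6 breaks in the same step. The four ring carbons left behind open into a chain.

B: Which bonds in that chain change?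

A: C3-C2 rises to a double bond, C1-C9 rises to a double bond, and C2-C1 drops to a single bond. The product is a diene, with C3-C2 and C1-C9 joined through C2-C1.

B: Does any hydrogen change its carbon?

A: None does. C9 keeps its two hydrogens and becomes the methylene end of the diene, while C2 and C3 keep one each.

B: What about the stereocentre at C3?

A: In the ketone, C3 bears four different groups: hydrogen, methyl, C2 and C6. In the diene it is a carbon of a double bond, so the stereocentre is gone, and the product is drawn with the methyl group and C1 trans across C3-C2.

B: Where does the difluorophenyl group end up?

A: It stays on C1, an inner carbon of the diene, and its ring has no bond that changes.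

B: And the oxygen?

A: C6-O5 is a double bond in the ketone and a triple bond in carbon monoxide.

B: How high is the barrier of this step?

A: No structure was relaxed in a solvent: each number there rests on single points at the gas-phase geometries and is set against the gas phase; energies are electronic, at B3LYP-D3(BJ)/def2-SVP, the barrier counted from the minimum at the reactant end of the path; 0.5 kcal/mol or less counts as about the same.

B: The calculation gives this step a barrier of 52.7 kcal/mol in the gas phase.

A: In acetonitrile the conductor-like model raises the barrier by 2.2 kcal/mol and SMD raises it by 3.6 kcal/mol.

B: In toluene the conductor-like model raises the barrier by 1.2 kcal/mol and SMD raises it by 2.6 kcal/mol.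

A: Of the two solvents in the conductor-like model, acetonitrile gives the higher barrier, by 1.0 kcal/mol.

B: By charge is meant the IAO charge.

A: The labelled atoms as drawn are the ring carbons C1, C2, C3, C6 and C9 and the carbonyl oxygen O5; at them C3-C6 and C9-C6 break, C3-C2 and C1-C9 rise to double bonds, C2-C1 drops to a single bond, and C6-O5 becomes the triple bond of carbon monoxide. The labelled atoms bear 0.41 e less charge, whatever its sign, at the transition state than at the reactant end of the path. Of every 100 steps computed alike whose labelled atoms bear over 0.10 e less charge, signs aside, at the transition state, acetonitrile in the conductor-like model lowers the barrier in 31, leaves it about the same in 37 and raises it in 32: this step is one of the 32 with the higher barrier; in SMD acetonitrile raises this step's barrier.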